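Let us put the azide and the alkyne on the board and look at what sits on the atoms that react. We take the oxazol-2-yl member as drawn: `COC(=O)[N:7]=[N+:5]=[N-:1].c1coc(C[C:4]#[CH:3])n1>>COC(=O)[n:7]1[n:5][n:1][c:4](Cc2ncco2)[cH:3]1`. The azide `COC(=O)[N:7]=[N+:5]=[N-:1]` is the same in all five members. N7 carries the ester group, N5 is the central nitrogen with the formal plus charge, and N1 is the terminal nitrogen with the formal minus charge. On the alkyne `[CH:3]#[C:4]Cc1ncco1`, C3 is the terminal carbon and holds a hydrogen, while C4 is the internal carbon and holds a methylene.

Two bonds form in every member: N7-C3 and N1-C4. The product `COC(=O)n1cc(Cc2ncco2)nn1` is a triazole, a five-membered ring of three nitrogens and two carbons. The ester group stays on its nitrogen there, and the methylene stays on its carbon.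

What differs? Only the group on that methylene. The methylene stands between this group and C4, so none of the varied groups is bonded to a reacting atom, and nothing changes on the azide side.

We can sort the five by what is drawn. Two members carry a five-membered ring joined through a ring carbon. In the oxazol-2-yl alkyne that carbon lies between the ring nitrogen and the ring oxygen. In the 3-furyl alkyne `C#CCc1ccoc1` its ring neighbours are two carbons. The other three members carry fluorine. The fluoro alkyne `C#CCF` has fluorine directly on the methylene. The difluoromethyl alkyne `C#CCC(F)F` has a carbon on the methylene, and that carbon bears two fluorines. The trifluoromethoxy alkyne `C#CCOC(F)(F)F` has an oxygen on the methylene, and beyond the oxygen a carbon with three fluorines. Reading along the chain from the methylene, the attached atom is a carbon in three members, an oxygen in one and a fluorine in one.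

What would one predict from these drawings alone? The forecaster reasoned that the ester group left the azide electron-poor. It argued that the alkyne's occupied orbital should feed the azide's low-lying acceptor orbital. Groups that drain the alkyne through the methylene should therefore raise the barrier. The forecaster expected the lowest barrier from the 3-furyl member, because it judged that ring to be an electron-rich donor. The oxazol-2-yl member should come next, because the forecaster thought a ring carbon between nitrogen and oxygen would withdraw somewhat more. The forecaster judged the difluoromethyl group the mildest of the fluorinated groups, because inductive pull would fade with distance from C4. The trifluoromethoxy group should be a strong sigma acceptor with its oxygen on the methylene. The forecaster expected the strongest pull of all from the fluoro group at its short range. The highest barrier should then belong to the fluoro member, with the trifluoromethoxy member just below it.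

One convention goes up on the board before any number: unless the sentence names something else, read every energy as electronic energy at ωB97M-V/def2-TZVP on geometries from B3LYP-D3(BJ)/def2-SVP in the gas phase and every barrier as measured from the separated molecules. Now the barriers themselves. The blind forecast that the barriers would rise in the order the 3-furyl member, the oxazol-2-yl member, the difluoromethyl member, the trifluoromethoxy member and the fluoro member does not hold: in rising order of the barrier in electronic energy above the separated molecules at ωB97M-V/def2-TZVP//B3LYP-D3(BJ)/def2-SVP in the gas phase: the fluoro member, 19.0 kcal/mol, and the trifluoromethoxy member, 19.0 kcal/mol, about the same; the 3-furyl member, 20.1 kcal/mol, and the oxazol-2-yl member, 20.4 kcal/mol, and the difluoromethyl member, 20.8 kcal/mol, about the same. Across all five that leaves a range of 1.8 kcal/mol between the lowest and the highest value of the barrier in electronic energy above the separated molecules at ωB97M-V/def2-TZVP//B3LYP-D3(BJ)/def2-SVP in the gas phase in the series. Beside it we write a range of 1.4 kcal/mol between the lowest and the highest value of the barrier in electronic energy above the separated molecules at B3LYP-D3(BJ)/def2-SVP in the gas phase in the series.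

Which other quantity moves from member to member beside the barrier? Let us take one at a time, and start at the far end of the path, with the triazole products. For the oxazol-2-yl ring we write down a reaction energy of -69.5 kcal/mol in electronic energy between the separate, relaxed molecules of the two sides at ωB97M-V/def2-TZVP//B3LYP-D3(BJ)/def2-SVP in the gas phase for the oxazol-2-yl member. Next to it goes a reaction energy of -69.1 kcal/mol in electronic energy between the separate, relaxed molecules of the two sides at ωB97M-V/def2-TZVP//B3LYP-D3(BJ)/def2-SVP in the gas phase for the trifluoromethoxy member. The furan ring brings a reaction energy of -68.5 kcal/mol in electronic energy between the separate, relaxed molecules of the two sides at ωB97M-V/def2-TZVP//B3LYP-D3(BJ)/def2-SVP in the gas phase for the 3-furyl member. The board then takes a reaction energy of -68.3 kcal/mol in electronic energy between the separate, relaxed molecules of the two sides at ωB97M-V/def2-TZVP//B3LYP-D3(BJ)/def2-SVP in the gas phase for the difluoromethyl member. The column closes with a reaction energy of -68.8 kcal/mol in electronic energy between the separate, relaxed molecules of the two sides at ωB97M-V/def2-TZVP//B3LYP-D3(BJ)/def2-SVP in the gas phase for the fluoro member.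

Now we go back to the saddle point and ask how far the two new bonds have come. We need one more convention for that: the bond orders are of Wiberg's kind, in the IAO basis and the charges are IAO charges, at B3LYP-D3(BJ)/def2-SVP. The transition state is early in all five members. Let us look closely at two members from different groups on our board. N7-C3 stands at 22% of its change in bond order at the transition state of the 3-furyl member, and N1-C4 stands at 24% of its change in bond order. N1-C4 and N7-C3 are about equally far along at the transition state of the 3-furyl member. Turning to the member with fluorine on the methylene, N7-C3 stands at 23% of its change in bond order at the transition state of the fluoro member, and N1-C4 stands at 22% of its change in bond order. At the transition state of the fluoro member, N7-C3 and N1-C4 are about equally far along.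

What about a plain distance? The gap between N1 and C4 is the one to write out for every member. The optimised structures have N1-C4 at 2.17 Å at the transition state of the oxazol-2-yl member, N1-C4 at 2.21 Å at the transition state of the trifluoromethoxy member and N1-C4 at 2.16 Å at the transition state of the 3-furyl member. Alongside these go N1-C4 at 2.19 Å at the transition state of the difluoromethyl member and N1-C4 at 2.19 Å at the transition state of the fluoro member.

One more column remains, and it belongs to the atom that holds the methylene. How does the charge on that alkyne carbon read across the five? The column starts with C4 with a charge of -0.04 e at the transition state of the oxazol-2-yl member, C4 with a charge of -0.03 e at the transition state of the 3-furyl member and C4 with a charge of -0.06 e at the transition state of the trifluoromethoxy member. Beside these stand C4 with a charge of -0.04 e at the transition state of the difluoromethyl member and C4 with a charge of -0.06 e at the transition state of the fluoro member.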